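What do people actually mean when they quote the barrier of a step like this one?

Let us begin with the drawing, `CO[C:7](=O)[C@:8]1(C)[CH:2]=[CH:1][C:9](C(C)=O)=[CH:5]1>>CO[C:7](=O)[C@H:2]1[C:8](C)=[CH:5][C:9](C(C)=O)=[CH:1]1`. The ring has five members, all of them carbon. On the left, C8 carries a methyl group and the ester group, whose carbonyl carbon is C7, and C8 has no hydrogen. Its neighbour C2 carries one hydrogen and is double-bonded to C1. The other neighbour of C8 is C5, which carries one hydrogen and is double-bonded to C9, and C9 holds the acetyl group. On the right, the ester group sits on C2, which carries one hydrogen, while the methyl group stays on C8.

The step drawn here, read from left to right, is a [1,5]-sigmatropic shift of an acyl group around a cyclopentadiene ring.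

Reading the two sides against each other, C7-C8 breaks and C7-C2 forms. C8-C5 rises to a double bond, C1-C9 rises to a double bond, C2-C1 drops to a single bond, and C9-C5 drops to a single bond.

So there are two things to ask. How high is the saddle point between these two structures? And where does that barrier stand once each further energy term comes in?

We need a convention before any value can be quoted. The level here is ωB97M-V/def2-TZVP//B3LYP-D3(BJ)/def2-SVP in the gas phase and the kind of energy electronic energy, save where another is named; a barrier is measured from the reactant at its lowest located minimum. The calculation gives the step a 31.7 kcal/mol barrier above the reactant at its lowest located minimum, in electronic energy at ωB97M-V/def2-TZVP//B3LYP-D3(BJ)/def2-SVP in the gas phase.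

Now we go through the kinds of energy one at a time. Zero-point energy is the vibrational energy that a molecule retains even in its vibrational ground state. With that term included, the step has a 30.4 kcal/mol barrier above the reactant at its lowest located minimum, in electronic energy with zero-point energy at ωB97M-V/def2-TZVP//B3LYP-D3(BJ)/def2-SVP in the gas phase. For the same term, at B3LYP-D3(BJ)/def2-SVP in the gas phase, electronic energy with zero-point energy in place of electronic energy lowers the barrier, counted from the reactant at its lowest located minimum, by 1.3 kcal/mol.

Enthalpy is the next kind, and here the computed step has a 30.2 kcal/mol barrier above the reactant at its lowest located minimum, in enthalpy at ωB97M-V/def2-TZVP//B3LYP-D3(BJ)/def2-SVP in the gas phase. For this term as well, at B3LYP-D3(BJ)/def2-SVP in the gas phase, enthalpy in place of electronic energy lowers the barrier, counted from the reactant at its lowest located minimum, by 1.5 kcal/mol.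

Then comes free energy, where the step has a 31.3 kcal/mol barrier above the reactant at its lowest located minimum, in free energy (harmonic, 1 atm) at ωB97M-V/def2-TZVP//B3LYP-D3(BJ)/def2-SVP in the gas phase. Alongside that value, at B3LYP-D3(BJ)/def2-SVP in the gas phase, free energy (harmonic, 1 atm) in place of electronic energy moves the barrier, counted from the reactant at its lowest located minimum, by 0.4 kcal/mol, which counts as about the same.

The treatment of the low modes is the next choice, and it brings a 30.8 kcal/mol barrier above the reactant at its lowest located minimum, in free energy (low modes after Grimme, 1 atm) at ωB97M-V/def2-TZVP//B3LYP-D3(BJ)/def2-SVP in the gas phase. Again, at B3LYP-D3(BJ)/def2-SVP in the gas phase, free energy (low modes after Grimme, 1 atm) in place of electronic energy moves the barrier, counted from the reactant at its lowest located minimum, by 0.9 kcal/mol, which counts as about the same.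

The standard state is the remaining choice. With the harmonic treatment, the step has a 31.3 kcal/mol barrier above the reactant at its lowest located minimum, in free energy (harmonic, 1 M) at ωB97M-V/def2-TZVP//B3LYP-D3(BJ)/def2-SVP in the gas phase. With the low-mode treatment, it has a 30.8 kcal/mol barrier above the reactant at its lowest located minimum, in free energy (low modes after Grimme, 1 M) at ωB97M-V/def2-TZVP//B3LYP-D3(BJ)/def2-SVP in the gas phase.

Where does the step lead?

The step shows a reaction energy of -4.4 kcal/mol between the minima at the two ends of the path, in electronic energy at ωB97M-V/def2-TZVP//B3LYP-D3(BJ)/def2-SVP in the gas phase.

It also shows a reaction energy of -5.3 kcal/mol between the minima at the two ends of the path, in electronic energy at B3LYP-D3(BJ)/def2-SVP in the gas phase.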